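`C/[N:4]=[CH:5]/[C:6](C)=[CH:1]/N`

What stays the same in both reactions? The chain does: N4 is doubly bonded to C5, C5 is singly bonded to C6, and C6 is doubly bonded to C1. N4 carries a methyl group, C6 carries a methyl group, and C1 carries an amino group. Written out, the hydrogen member is `C/[N:4]=[CH:5]/[C:6](C)=[CH:1]/N>>C[N:4]1[CH:5]=[C:6](C)[CH:1]1N` and the amino member is `C/[N:4]=[C:5](N)/[C:6](C)=[CH:1]/N>>C[N:4]1[C:5](N)=[C:6](C)[C@@H:1]1N`. In each product the new bond C1-N4 closes a four-membered ring. C6-C1 drops to a single bond, the bond between C5 and C6 rises to a double bond, and C5-N4 drops to a single bond.

What is changed? Only the group on C5, a hydrogen in one member and an amino group in the other. C5 is itself a reacting atom, and it is bonded directly to N4, one of the two atoms of the forming bond. How high is each barrier? How far has C1-N4 come at each saddle point? Where does each step end in energy?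

Before any energy can be read, its convention has to be known: barriers are counted from the reactant as the data set optimised it on its own; unless something else is named they are given in electronic energy, in the gas phase, at B3LYP-D3/TZVP. The energies are the RGD1 data set's own, at B3LYP-D3/TZVP; the set assigned each saddle point to its reaction with a trained classifier and reports no path followed from any of them at a DFT level; bond orders and charges are ours, at B3LYP-D3(BJ)/def2-SVP on the data set's geometries.

On the barrier, the calculation finds that going from the hydrogen member to the amino member lowers the barrier in electronic energy at B3LYP-D3/TZVP in the gas phase (above the reactant as the data set optimised it on its own) by 2.8 kcal/mol, from 40.4 kcal/mol to 37.6 kcal/mol.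

Next comes the transition state, where the reacting atoms form a ring of four atoms in either member. The amino group stands beside N4. The bond to ask about is C1-N4. A word on terms is needed here: by bond order is meant the Wiberg bond order in the IAO basis, at B3LYP-D3(BJ)/def2-SVP on the data set's geometries. Set side by side, the two members are about the same in the C1-N4 distance and the share of its change in bond order that C1-N4 has made, all at the transition state. On the position of the saddle point between the two sides, the transition state is central in both members.

What remains is the product side, and there the reaction energy in electronic energy at B3LYP-D3/TZVP in the gas phase (between the molecules of the two sides, each as the data set optimised it on its own) for the hydrogen member, 27.7 kcal/mol, is higher than that for the amino member, 24.4 kcal/mol.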